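Exam question: for the step `[C@:10](Oc1ccccc1)(OC(C)(C)C)([NH2+:2]C(C)(C)[C@@H](C(NO)=O)NC(c1c(cc(cc1)C#CC#CC1CC1)O)=O)[O-:8].[nH:9]1cccc[c:3]1=[O:7]>>O(C(C)(C)C)[C@:10]([OH:8])([NH:2]C(C)([C@@H](C(NO)=O)NC(c1c(cc(cc1)C#CC#CC1CC1)O)=O)C)Oc1ccccc1.c1[c:3]([n:9]ccc1)[OH:7]`, how high is the barrier, and how long are N2-H2 and N9-H9 in the transition state?

The forecaster's first thought was that the pyridone would work from both edges, with N9 giving H9 to O8 and O7 taking H2 from N2. In kind, the step is a proton relay via 2-pyridone which converts a zwitterionic tetrahedral adduct into the neutral form. As drawn, C10 carries the tert-butoxy oxygen, the phenoxy oxygen, the negatively charged O8 and the positively charged N2, which holds H2. The pyridone has a six-membered ring, with H9 on N9 and the carbonyl oxygen O7 on C3. In the product O8 bears the former H9 and O7 bears the former H2, and neither O8 nor N2 is charged any more. Two bonds form, O8-H9 and H2-O7, and two break, N2-H2 and N9-H9.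

The forecaster reasoned that the charge-separated reactant would be very high in energy and strongly driven to neutralise. It judged that the alkoxide oxygen O8 would be a strong base. The forecaster also thought that the ammonium nitrogen N2 would be unusually acidic, because the neighbouring carbon C10 carries electron-withdrawing oxygens. From this drive it concluded that the step should be strongly exergonic and that the transition state should come early. The forecaster argued that moving one proton alone would produce an ion pair, so the two transfers would have to cooperate. It inferred its estimate of the barrier from these points.

For the lengths, the forecaster pictured two transfers in one step that would be unequally advanced. It reasoned that the pull of O8 on H9 should come first, since the charge on O8 should be the most concentrated. H9 was expected to sit close to the centre between N9 and O8. H2 should stay mostly on N2, because O7 should be a weaker base until the pyridone has lost H9.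

Now the calculation. The origin of both geometries and energies is OrbMol v2, a neural network potential. The measure is gas-phase electronic energy, from the path's first minimum, where nothing else is named; at the reactant end the molecules lie together as one complex.

The energy balance of the step is a -3.2 kcal/mol reaction energy from the first minimum to the last, the products lying together as one complex. For the climb the calculation returns a barrier that comes to 4.9 kcal/mol. The blind guess of 3.0 kcal/mol for the barrier lies 1.9 kcal/mol under the calculated value. One starting conformer stands behind the barrier.

Next come the two bonds that form. The saddle point shows O8-H9 at 1.14 Å at the saddle point and H2-O7 measuring 1.49 Å at the transition state. The product side has an O8-H9 length of 0.99 Å at the path's product end and H2-O7 measuring 1.00 Å at the end of the path. H2-O7 at the saddle point, 1.49 Å, is longer than O8-H9, 1.14 Å.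

GFN2-xTB yielded the bond orders, of Wiberg's kind. For the forming bonds, the saddle point carries an O8-H9 bond order of 0.52 at the transition state and an H2-O7 bond order of 0.19. For the breaking bonds, the same structure has an N2-H2 bond order of 0.69 and an N9-H9 bond order of 0.34. Two carbon-oxygen bonds complete this account, with a C10-O8 bond order of 1.11 and an O7-C3 bond order of 1.38.

The exam question asked for two lengths, and the nitrogen-hydrogen bond on the substrate is the one to take up now. The reactant has N2-H2 of length 1.05 Å at the reactant end, and the saddle point has N2-H2 measuring 1.11 Å at the saddle. The forecast of 1.13 Å for N2-H2 is 0.02 Å longer than the calculated value.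

There remains the nitrogen-hydrogen bond of the pyridone. Here the optimised structures give N9-H9 measuring 1.05 Å in the path's first minimum and N9-H9 measuring 1.36 Å at the saddle. The guess of 1.30 Å for N9-H9 is 0.06 Å shorter than the calculated value. The potential was built to copy ωB97M-V in def2-TZVPD. A fit to DFT on related steps lowered the energy of the saddle point by three tenths of a kcal/mol.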